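Student: How close can one get to the transition state of this hydrogen shift from the drawings alone?

Let us start with what the forecaster had on the table. It saw the two structures, `C[c:6]1[cH:2]cn[nH:5]1` and `C[C@H:6]1[C+:2]=C[N-][NH:5]1`, the list of bonds that change, and the questions put to it. It saw nothing of the calculation itself.

The drawings already say a good deal. The reactant is a five-membered ring with two nitrogen atoms side by side. C6 is a ring carbon that carries the methyl group and is joined to N5. C2 is the ring carbon next to it and carries H2. In the step C2-H2 breaks and C6-H2 forms, so the hydrogen moves from one carbon to its neighbour. The three reacting atoms C2, H2 and C6 make a ring of three atoms at the transition state. In the product C6 has four single bonds, C2 is drawn with a positive charge, and the nitrogen next to N5 is drawn with a negative charge.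

Now the reasoning. The forecaster pictured the hydrogen bridging the bond between the two carbons. It reasoned that the shift would destroy the cyclic conjugation of the ring and would separate charge as well. In the forecaster's view nothing in the molecule would support that separation well, so it expected a product of very high energy. The forecaster inferred that the transition state should then look like the product, with the hydrogen expected closer to C6 than to C2. It expected both partial bonds to be stretched beyond a normal bond from carbon to hydrogen, and it guessed the stretch of the breaking one to be the greater. For the barrier the forecaster argued that the cost of the product should set the scale, and that the saddle point should lie only slightly above it.

Then comes the calculation, geometry first. H2 starts with a C2-H2 distance of 1.09 Å at the reactant end of the path. At the saddle point the calculation gives 1.18 Å for C6-H2 and 1.55 Å for C2-H2 at the transition state, and the new bond ends with a C6-H2 distance of 1.11 Å at the product end of the path. A word on terms is needed here: by bond order is meant the Wiberg bond order in the IAO basis, by charge the IAO charge, at B3LYP-D3(BJ)/def2-SVP. The calculation gives a bond order of 0.65 for C6-H2 at the transition state and a bond order of 0.24 for C2-H2. On progress, the two forming and breaking bonds have made 76% of their change in bond order on average. As for the course of the path, the path has a single stage.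

Now the energies, and their convention: what follows is electronic energy at M06-2X/def2-TZVP on geometries from B3LYP-D3(BJ)/def2-SVP in the gas phase wherever nothing else is named, with each barrier counted from the minimum at the reactant end of the path. The calculation gives a barrier of 82.4 kcal/mol in electronic energy above the minimum at the reactant end of the path at M06-2X/def2-TZVP//B3LYP-D3(BJ)/def2-SVP in the gas phase. For the whole step it gives a reaction energy of 80.8 kcal/mol in electronic energy between the minima at the two ends of the path at M06-2X/def2-TZVP//B3LYP-D3(BJ)/def2-SVP in the gas phase.

That leaves the guesses, one at a time. On the energy, the blind forecast of 82.0 kcal/mol for the barrier in electronic energy above the minimum at the reactant end of the path at M06-2X/def2-TZVP//B3LYP-D3(BJ)/def2-SVP in the gas phase came out 0.4 kcal/mol too low, which counts as a hit. On the place of the saddle point, the blind forecast that the transition state would be late holds: the saddle point is late. On the forming bond, the blind forecast of 1.26 Å for C6-H2 at the transition state came out 0.08 Å too long, which counts as a hit. On the breaking bond, the forecast of 1.38 Å for C2-H2 came out 0.17 Å too short.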